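The ring of reacting atoms at the saddle point of `C[Si](C)(C)C/[CH:4]=[CH:1]\[CH2:5][O:8][C:6]#[N:3]>>C[Si](C)(C)C[C@H:4]([CH:1]=[CH2:5])[N:3]=[C:6]=[O:8]` has six members: N3, C6, O8, C5, C1 and C4. In the reactant, C5 is a methylene carbon joined to O8, O8 carries the cyano group through C6, and a double bond joins C1 to C4, which bears the trimethylsilylmethyl group. Reading across to the product, N3-C4 forms and O8-C5 breaks. C1-C4 drops to a single bond and C5-C1 rises to a double bond, which leaves a vinyl group on C4. C6-O8 rises to a double bond, and N3-C6 drops from a triple to a double bond. The step drawn here, read from left to right, is a [3,3]-sigmatropic rearrangement of an allylic cyanate or thiocyanate to an isocyanate or isothiocyanate.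

The saddle point and the minima on both sides were optimised at B3LYP-D3(BJ)/def2-SVP in the gas phase, and every other level here is a single point on those geometries. How high is the barrier at the geometry's own level? How far does the number differ from one level to the next? Throughout, read every energy as electronic energy at B3LYP-D3(BJ)/def2-SVP in the gas phase unless the sentence names something else, and every barrier as measured from the reactant at its lowest located minimum.

The levels are taken one functional after another. The first keeps the basis set of the geometry's own level. Going from B3LYP-D3(BJ)/def2-SVP to B3LYP/def2-SVP//B3LYP-D3(BJ)/def2-SVP, in electronic energy in the gas phase, raises the barrier, counted from the reactant at its lowest located minimum, by 1.1 kcal/mol. The next two share a functional and differ in basis set. For the first of this pair, going from B3LYP-D3(BJ)/def2-SVP to M06-2X/6-31G(d)//B3LYP-D3(BJ)/def2-SVP, in electronic energy in the gas phase, raises the barrier, counted from the reactant at its lowest located minimum, by 7.4 kcal/mol. For the second, going from B3LYP-D3(BJ)/def2-SVP to M06-2X/def2-TZVP//B3LYP-D3(BJ)/def2-SVP, in electronic energy in the gas phase, raises the barrier, counted from the reactant at its lowest located minimum, by 5.3 kcal/mol. Two further functionals close the series, each on the basis set just used. In the first case, going from B3LYP-D3(BJ)/def2-SVP to ωB97M-V/def2-TZVP//B3LYP-D3(BJ)/def2-SVP, in electronic energy in the gas phase, raises the barrier, counted from the reactant at its lowest located minimum, by 3.0 kcal/mol. In the second, going from B3LYP-D3(BJ)/def2-SVP to ωB97X-D/def2-TZVP//B3LYP-D3(BJ)/def2-SVP, in electronic energy in the gas phase, raises the barrier, counted from the reactant at its lowest located minimum, by 2.7 kcal/mol.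

Now the heights themselves, in the same order, headed by the geometry's own level. Across the series, the barrier in electronic energy above the reactant at its lowest located minimum in the gas phase, always with the saddle point and the minima on both sides as optimised at B3LYP-D3(BJ)/def2-SVP, comes to 14.4 kcal/mol at B3LYP-D3(BJ)/def2-SVP, 15.5 kcal/mol at B3LYP/def2-SVP, 21.8 kcal/mol at M06-2X/6-31G(d), 19.7 kcal/mol at M06-2X/def2-TZVP, 17.4 kcal/mol at ωB97M-V/def2-TZVP and 17.1 kcal/mol at ωB97X-D/def2-TZVP.

What separates the isocyanate from the cyanate in energy? The first entry in the series is a -27.1 kcal/mol reaction energy in electronic energy between the reactant and the product, each at its lowest located minimum at B3LYP-D3(BJ)/def2-SVP in the gas phase. With the basis set kept, the next entry is a -27.1 kcal/mol reaction energy in electronic energy between the reactant and the product, each at its lowest located minimum at B3LYP/def2-SVP//B3LYP-D3(BJ)/def2-SVP in the gas phase. The pair that shares a functional opens with a -22.1 kcal/mol reaction energy in electronic energy between the reactant and the product, each at its lowest located minimum at M06-2X/6-31G(d)//B3LYP-D3(BJ)/def2-SVP in the gas phase. Its second member gives a -23.1 kcal/mol reaction energy in electronic energy between the reactant and the product, each at its lowest located minimum at M06-2X/def2-TZVP//B3LYP-D3(BJ)/def2-SVP in the gas phase. The two remaining functionals then give, in turn, a -24.6 kcal/mol reaction energy in electronic energy between the reactant and the product, each at its lowest located minimum at ωB97M-V/def2-TZVP//B3LYP-D3(BJ)/def2-SVP in the gas phase. The series closes with a -26.4 kcal/mol reaction energy in electronic energy between the reactant and the product, each at its lowest located minimum at ωB97X-D/def2-TZVP//B3LYP-D3(BJ)/def2-SVP in the gas phase.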